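The reactant `CCC[C:7]1=[CH:3][CH:6]=[CH:1][C@@:4]1(C)[CH:2]=O` is a five-membered ring with two carbon-carbon double bonds and one saturated carbon. That carbon, C4, carries a methyl group and a formyl group, whose carbon is C2. The two ring neighbours of C4 are unlike: C7 bears a propyl chain, and C1 bears only hydrogen. C7 is double-bonded to C3, C1 is double-bonded to C6, and C3 and C6 are joined by a single bond. The formyl group can leave C4 for either neighbour, and each choice is one path.

The shift away from the group is drawn as `CCC[C:7]1=[CH:3][CH:6]=[CH:1][C@@:4]1(C)[CH:2]=O>>CCC[C:7]1=[C:4](C)[C@H:1]([CH:2]=O)[CH:6]=[CH:3]1`. Here C2-C4 breaks and C2-C1 forms. In the product `CCC[C:7]1=[C:4](C)[C@H:1]([CH:2]=O)[CH:6]=[CH:3]1`, C1 is the saturated carbon, and the double bonds are C4-C7 and C3-C6, with the methyl group and the propyl chain on the two ends of one double bond. The shift onto the substituted carbon is drawn as `CCC[C:7]1=[CH:3][CH:6]=[CH:1][C@:4]1(C)[CH:2]=O>>CCC[C@@:7]1([CH:2]=O)[CH:3]=[CH:6][CH:1]=[C:4]1C`. Here C2-C4 breaks and C2-C7 forms. In the product `CCC[C@@:7]1([CH:2]=O)[CH:3]=[CH:6][CH:1]=[C:4]1C`, C7 is the saturated carbon and bears both the propyl chain and the formyl group, and the double bonds are C4-C1 and C3-C6. The reactants drawn for the two paths are mirror images, but either enantiomer can take either path.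

The forecaster reasoned that the comparison would come down to the environment at the receiving carbon. It reasoned that landing on C7 would build a new quaternary centre. The approaching carbonyl would have to pass close to the propyl chain, and that contact should raise the transition state. The shift to C1 should leave a more substituted diene, and the forecaster thought that this product would be better stabilised. The forecaster expected that the shift away from the group would have the lower barrier, and it guessed a definite size for the gap.

Unless something else is named, an energy here is an electronic energy at ωB97M-V/def2-TZVP on geometries from B3LYP-D3(BJ)/def2-SVP in the gas phase and a barrier is counted from the reactant at its lowest located minimum. On the order of the two barriers, the blind forecast that the shift away from the group path would have the lower barrier does not hold: the barrier in electronic energy above the reactant at its lowest located minimum at ωB97M-V/def2-TZVP//B3LYP-D3(BJ)/def2-SVP in the gas phase on the shift away from the group path, 15.0 kcal/mol, is higher than that on the shift onto the substituted carbon path, 13.8 kcal/mol. The blind forecast of 2.0 kcal/mol for the gap by which the shift away from the group path would lie below the other, both barriers taken in electronic energy above the reactant at its lowest located minimum at ωB97M-V/def2-TZVP//B3LYP-D3(BJ)/def2-SVP in the gas phase, came out 3.2 kcal/mol too large.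

The shift onto the substituted carbon path is favoured over the shift away from the group path, of the paths computed: the barrier in electronic energy above the reactant at its lowest located minimum at ωB97M-V/def2-TZVP//B3LYP-D3(BJ)/def2-SVP in the gas phase of the shift away from the group path lies 1.2 kcal/mol above that of the shift onto the substituted carbon path.

The two saddle points come next, and here the charges are IAO charges and the bond orders are of Wiberg's kind, in the IAO basis, at B3LYP-D3(BJ)/def2-SVP. C2-C1 has made 49% of its change in bond order at the transition state of the shift away from the group path, and at the transition state of the shift away from the group path, C2-C4 and C2-C1 are about equally far along. On the other path the bond forming at C2 is C2-C7, and C2-C7 has made 47% of its change in bond order at the transition state of the shift onto the substituted carbon path. The transition state is central in both paths. The two paths are about the same in the share of its change in bond order that C2-C4 has made, the charge on C2 and the charge on C4, all at the transition state. At the receiving carbons, the calculation places -0.15 e on C1 at the transition state of the shift away from the group path and 0.00 e on C7 at the transition state of the shift onto the substituted carbon path.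

For the step from end to end, the reaction energy in electronic energy between the reactant and the product, each at its lowest located minimum at ωB97M-V/def2-TZVP//B3LYP-D3(BJ)/def2-SVP in the gas phase on the shift onto the substituted carbon path, -0.6 kcal/mol, and that on the shift away from the group path, -0.4 kcal/mol, are about the same. For the geometry optimisations themselves, the barrier in electronic energy above the reactant at its lowest located minimum at B3LYP-D3(BJ)/def2-SVP in the gas phase on the shift away from the group path, 14.3 kcal/mol, is higher than that on the shift onto the substituted carbon path, 13.1 kcal/mol.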